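The first thought comes on seeing the two ends of the step: `O=[S@@:5](Cc1ccccc1)[O:4][CH2:6][CH:1]=[CH2:9]>>O=[S@:5](Cc1ccccc1)([CH2:9][CH:1]=[CH2:6])=[O:4]`. As drawn, from left to right, this step is a [2,3] rearrangement of an allyl sulfinate to an allyl sulfone. In the drawn reactant, S5 carries the benzyl group and a doubly bonded oxygen, and O4 links S5 to the allyl chain through C6. C1 joins C6 to C9, and the double bond of the chain lies between C1 and C9. In the drawn product, S5 has four bonded neighbours where it had three: the benzyl carbon, two doubly bonded oxygens and C9. C9-S5 forms and C6-O4 breaks. C9-C1 drops to a single bond, C1-C6 rises to a double bond, and O4-S5 rises to a double bond.

The forecaster pictured a single cyclic event through the five atoms S5, O4, C6, C1 and C9. The forecaster pictured the sulfur lone pair as the attacking end, and it reasoned that the allylic carbon-oxygen bond would be the leaving part. The forecaster reasoned that no intermediate or charge-separated species would be needed, and it concluded that this should keep the barrier down. The forecaster judged the sulfone to be the more stable end of the step. It reasoned that a weaker carbon-oxygen single bond would be traded away while sulfur-oxygen bonding would be gained. The forecaster inferred a clear release of energy, and it concluded that the saddle point should sit on the reactant side of the path. The transition state should then be early. C6-O4 should be stretched noticeably beyond a normal carbon-oxygen single bond. C9-S5 was expected to stay long, given the large radius of sulfur and an early transition state.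

How far does the breaking bond stretch? The reactant starts with C6-O4 at 1.43 Å at the reactant end of the path. The optimised saddle point has C6-O4 at 2.06 Å at the transition state. The forecast of 2.05 Å for C6-O4 was 0.01 Å too short, which counts as a hit.

The new bond comes next. The product end of the step has C9-S5 at 1.84 Å at the product end of the path. The saddle point has C9-S5 at 2.58 Å at the transition state. On this distance, the forecast of 2.50 Å for C9-S5 was 0.08 Å too short, which counts as a hit.

Bonding and charge at the saddle point need a convention: charges are IAO charges and bond orders are Wiberg bond orders in the IAO basis, at B3LYP-D3(BJ)/def2-SVP. S5 carries a charge of 1.22 e on S5 at the reactant end of the path, and then a charge of 1.41 e on S5 at the transition state. O4 carries a charge of -0.57 e on O4 at the reactant end of the path, and then a charge of -0.75 e on O4 at the transition state. The two drawn changes stand at a bond order of 0.21 for C9-S5 and a bond order of 0.36 for C6-O4. How far has each bond come? C9-S5 has covered 28% of the way to its product bond order, and C6-O4 has covered 62% of the way to its product bond order. On average the two forming and breaking bonds stand at 45% of their change in bond order. The blind forecast that the transition state would be early does not hold: the saddle point is central.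

That leaves the energies, where unless something else is named, an energy here is an electronic energy at ωB97M-V/def2-TZVP on geometries from B3LYP-D3(BJ)/def2-SVP in the gas phase, and a barrier is counted from the minimum at the reactant end of the path. The whole step comes with a reaction energy of -11.0 kcal/mol in electronic energy between the minima at the two ends of the path at ωB97M-V/def2-TZVP//B3LYP-D3(BJ)/def2-SVP in the gas phase. How high is the climb to the saddle point? On the geometries optimised at B3LYP-D3(BJ)/def2-SVP, the saddle point's and those of the minima on both sides, the barrier in electronic energy above the minimum at the reactant end of the path in the gas phase comes to 33.4 kcal/mol at B3LYP-D3(BJ)/def2-SVP, 33.6 kcal/mol at B3LYP/6-31G(d), 37.8 kcal/mol at ωB97X-D/6-311+G(d,p), 34.4 kcal/mol at ωB97X-D/def2-TZVP and 35.5 kcal/mol at ωB97M-V/def2-TZVP. The blind forecast of 29.0 kcal/mol for the barrier in electronic energy above the minimum at the reactant end of the path at ωB97M-V/def2-TZVP//B3LYP-D3(BJ)/def2-SVP in the gas phase was 6.5 kcal/mol too low.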